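Let us write the step out on the board: `c1c(OC)ccc(OC)c1/[CH:9]=[CH:3]/C(=O)c1[nH]c(c(Cl)c1)Cl.[CH:8]1=[CH:1]C[CH:6]=[CH:2]1>>[C@@H:9]1([C@H:3](C(c2cc(Cl)c([nH]2)Cl)=O)[C@@H:1]2C[C@H:6]1[CH:2]=[CH:8]2)c1cc(OC)ccc1OC`. The forecaster pictured one uneven step on seeing these structures. The forecaster reasoned that the acyl group, taken to be made poorer in electrons by the dichloropyrrole ring (probably a mistake, since that ring is a pi donor to the carbonyl despite its chlorines), would lower the acceptor orbital of the alkene. That group should also put the largest coefficient of this orbital on C9. The forecaster concluded that C9-C6 should run ahead of C3-C1 on electronic grounds.

Two things were expected to temper this. The aryl group on C9 should hinder approach through its ortho methoxy substituent. That electron-rich ring should also donate into C9 and make it less electrophilic. The forecaster concluded that C9-C6 should be the shorter new bond at the transition state, with the two lengths less uneven than in a simple acrylate or enal.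

For the barrier, the forecaster judged cyclopentadiene a very reactive diene. A single acyl group should then give the alkene enough activation to keep the climb within reach. The forecaster reasoned that reaction would cost the conjugation between the aryl ring, the alkene and the carbonyl, and that the aryl group on C9 should add to the barrier. The forecaster thought that dispersion and pi contacts between the stacked partners would be partly lost at the saddle point, and that this should raise the barrier too. The forecaster argued that no catalyst would assist polarization in the gas phase, though the acylpyrrole should help a little.

Now we turn to the calculation. The drawing shows a Diels-Alder reaction. In the product C9-C6 and C3-C1 are new bonds, C9-C3, C6-C2 and C8-C1 are single bonds, and C2-C8 is a double bond.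

Let us take the energy next. Both energies and geometries rest on a neural network potential named OrbMol v2. The potential stands in for ωB97M-V with def2-TZVPD. Energies and geometries both include a correction from a small network trained on related steps at the potential's target DFT level. Energies are gas-phase electronic energy, measured from the two partners' complex. How high is the climb? The step has a 19.1 kcal/mol barrier. The blind forecast of 19.0 kcal/mol for the barrier came out 0.1 kcal/mol too low. Across the whole step we write down an energy of reaction of -19.0 kcal/mol from the first minimum to the last. A single conformer and arrangement of the partners was followed, and a lower one is not ruled out.

What do the bonds look like? On the product side we read a C9-C6 distance of 1.57 Å at the product end and a C3-C1 distance of 1.58 Å at the product end of the path. Wiberg bond orders and charges were computed with GFN2-xTB. The saddle point has a bond order of 0.36 for C9-C6 at the saddle and a bond order of 0.26 for C3-C1. Between the two alkene carbons we find a bond order of 1.40 for C9-C3. Around the ring of the cyclopentadiene we find a bond order of 1.42 for C6-C2, a bond order of 1.41 for C2-C8 and a bond order of 1.48 for C8-C1.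

How long are the two new bonds in that same picture? The optimised structure has a C9-C6 length of 2.10 Å in the transition structure. The forecast of 2.17 Å for C9-C6 proved 0.07 Å too long. At the other new bond we read a C3-C1 distance of 2.31 Å in the transition state. The forecast of 2.33 Å for C3-C1 came out 0.02 Å too long. The carbonyl group on the alkene lies away from the diene (exo), and the other approach is not told here.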